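Which bonds have to be made and broken in `C[Si:9](C)(C)[CH2:1][C:6](Cc1ncco1)=[O:2]>>C[Si:9](C)(C)[O:2][C:6](Cc1ncco1)=[CH2:1]`, and how does the step come out?

Si9-O2 has to be made and Si9-C1 has to be broken. As drawn, from left to right, this step is a 1,3-shift of a silyl group from carbon to oxygen.

On the left stands a ketone. Its carbonyl carbon, C6, is double-bonded to O2 and has two carbon neighbours. One neighbour is C1, a methylene carbon that bears Si9, and Si9 carries three methyl groups. The other neighbour is a second methylene carbon, which links C6 to an oxazole ring. That ring has five atoms, among them one nitrogen and one oxygen, and the methylene group is attached to the ring carbon between those two. On the right stands a silyl enol ether. Si9 leaves C1 and passes to O2, and O2 is now the oxygen between C6 and Si9. C6-O2 drops to a single bond, and C1-C6 rises to a double bond. C1 is the methylene end of that double bond, with two hydrogens and no silicon on it.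

The geometries come from B3LYP-D3(BJ)/def2-SVP and stay the same at both levels; by reaction energy is meant the difference between the reactant and the product, each at its lowest located minimum; the energies are electronic, in the gas phase. This step's reaction energy is -7.2 kcal/mol at B3LYP-D3(BJ)/def2-SVP and -9.6 kcal/mol at ωB97M-V/def2-TZVP: a shift of -2.4 kcal/mol. Over 203 counted steps of this class, shifts run from -2.6 kcal/mol to -0.4 kcal/mol in eight cases of ten, with a median of -1.8 kcal/mol; this step, one of those counted, lies inside that span. With a further step of this class in hand, its reaction energy at B3LYP-D3(BJ)/def2-SVP less 1.8 kcal/mol stands for the one at ωB97M-V/def2-TZVP; 1.4 kcal/mol is the margin (how far that span reaches from its median); the margin tells how well the one level can stand in for the other in this class, not how accurate either is; in this class the margin exceeds half of the median shift (1.4 kcal/mol against 1.8 kcal/mol): eight of ten counted steps shift the same way, by anything from -2.6 kcal/mol to -0.4 kcal/mol, so the rule gives the direction rather than the size. Worked on this step, -7.2 kcal/mol less 1.8 kcal/mol makes -9.0 kcal/mol; the calculation at ωB97M-V/def2-TZVP has -9.6 kcal/mol, a gap of 0.6 kcal/mol, inside the margin; taken over unchanged, the value at B3LYP-D3(BJ)/def2-SVP would lie 2.4 kcal/mol from the one at ωB97M-V/def2-TZVP.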